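`[cH:3]1[cH:7][n:6][n:8][cH:2][n:9]1.C[C:5](C)=[CH2:10]>>C[C:5]1(C)[C@H:7]2[CH:3]=[N:9][C@H:2]([N:8]=[N:6]2)[CH2:10]1`

`[cH:3]1[cH:7][n:6][n:8][cH:2][n:9]1.C[C:5](C=O)=[CH2:10]>>C[C@@:5]1(C=O)[C@H:7]2[CH:3]=[N:9][C@H:2]([N:8]=[N:6]2)[CH2:10]1`

The two reactions shown share their class: either one, taken from left to right as drawn, is a Diels-Alder reaction of an azine with an alkene or allene.

Same in both: the left-hand side holds one six-membered ring of three carbons and three nitrogens, plus an alkene with a methylene end. Ring atoms in sequence: C3, C7, N6, N8, C2, N9, closing back on C3. The alkene is C5-C10, and C10 is the methylene end. Each right-hand side is one bicyclic molecule. C7 and C2 are its bridgeheads, joined by three two-atom bridges: C3 and N9, N6 and N8, C5 and C10.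

Bond changes, the same for both members: C7-C5 forms and C2-C10 forms. C5-C10 drops to a single bond. In the ring of the left-hand side, C7-N6, N8-C2, C3-C7 and C2-N9 each drop to a single bond, while N6-N8 and C3-N9 each rise to a double bond. No bond is gone outright.

The changed group: in the methyl member C5 carries two methyl groups; in the formyl member a formyl group replaces one of them. On the left-hand side this group stands directly on C5, an alkene carbon. On the right-hand side it stands directly on C5 again, now a ring carbon bonded to C7 and C10.

Reaction energies are ranked with their signs, the more negative being the lower, and not ranked at 1.0 kcal/mol or less apart; a reaction energy is, for both members, the difference between the separate, relaxed molecules of the two sides, left-hand side subtracted from right-hand side; gas phase and electronic energy are common to the four reaction energies; structures are not part of the comparison: reactants and products are those optimised at B3LYP-D3(BJ)/def2-SVP for both levels.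

The reaction energies at B3LYP/def2-SVP are -4.4 kcal/mol (the methyl member) and -0.2 kcal/mol (the formyl member), so that the methyl member lies 4.2 kcal/mol lower.

At B3LYP-D3(BJ)/def2-SVP the reaction energy of the methyl member is -13.7 kcal/mol and that of the formyl member -9.6 kcal/mol; the difference comes to 4.1 kcal/mol, and the lower value belongs to the methyl member.

Subtracting the methyl member's reaction energy from the formyl member's gives the energy of a formal exchange: the formyl member's reaction forwards, the methyl member's backwards.

The methyl member's reaction energy shifts by -9.3 kcal/mol between B3LYP/def2-SVP and B3LYP-D3(BJ)/def2-SVP; the formyl member's shifts by -9.4 kcal/mol; the difference between the two changes by 0.1 kcal/mol, from +4.2 kcal/mol to +4.1 kcal/mol.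

The count for this class covers 319 pairs built from 277 reactions: 1.0 kcal/mol is the median size of a difference's change, 10.3 kcal/mol that of a reaction energy's shift; in eight pairs out of ten the change is 2.0 kcal/mol or less; of 261 pairs with a lower member at B3LYP/def2-SVP, that member is still the lower at B3LYP-D3(BJ)/def2-SVP in 209, the other one in 1, and the call is too close in 51; the pairs counted for the class include this pair.

If a further pair from the class is to be judged, take the difference at B3LYP-D3(BJ)/def2-SVP to be its value at B3LYP/def2-SVP: within 2.0 kcal/mol of that value eight times out of ten; the lower member stays the lower in 209 of 261 pairs that can be ranked; single reaction energies are shifted at least twice as much, 10.3 kcal/mol against 1.0 kcal/mol in the median; what is measured is the change of level, not the error of either level.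

In this pair the difference changes by 0.1 kcal/mol, within the rule's 2.0 kcal/mol; the methyl member stays the lower member, at B3LYP/def2-SVP and at B3LYP-D3(BJ)/def2-SVP.

How often such an estimate holds was counted on some computed cases of the class; for further cases it may hold less often.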